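Bonds to make and break, reading `C[CH:8](C)[S:5][S@@:6](c1ccccc1F)=[O:1]>>C[C:8](C)=[S:5].Fc1ccccc1[S:6][OH:1]`: H8-O1 forms, H8-C8 breaks, S5-S6 breaks. As drawn, from left to right, this step is a syn elimination of a thiosulfinate over five centres, giving a thiocarbonyl compound and a sulfenic acid.

Start with the reactant, `C[CH:8](C)[S:5][S@:6](=[O:1])c1ccccc1F`, one molecule with two sulfur atoms joined in a row. S5 carries just two neighbours, C8 and S6. C8 is the isopropyl carbon: it bears two methyl groups, S5 and H8, and H8 is the one hydrogen in play here. S6 carries three groups: S5, O1 through a drawn double bond, and an aryl ring. That ring is a benzene ring with fluorine on the carbon next to the one bonded to S6. Note also that S6 is drawn as a stereocentre with a defined configuration.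

Two further changes belong to the drawing. C8-S5 rises to a double bond, and S6-O1 drops to a single bond. At the saddle point, the reacting atoms C8, S5, S6, O1 and H8 form a ring of five atoms. New on the right are two separate molecules: the thiocarbonyl compound `C[C:8](C)=[S:5]`, with S5 bonded to C8 alone, and the sulfenic acid `[OH:1][S:6]c1ccccc1F`, where S6 bears O1 and the aryl ring, and O1 bears the former H8.

The class here is one where one molecule passes through the saddle point; the barriers stand above the reactant at its lowest located minimum, and B3LYP-D3(BJ)/def2-SVP supplied energies, geometries and harmonic frequencies, for an ideal gas at 298.15 K and 1 atm. From electronic to Gibbs free energy a barrier adds three changes: zero-point energy, thermal enthalpy, and entropy times minus the temperature. This step's correction, -3.8 kcal/mol, is the barrier in free energy, 13.0 kcal/mol, less the electronic barrier, 16.8 kcal/mol. Among 96 steps of this class the correction runs from -4.1 kcal/mol to -2.8 kcal/mol in four cases of five, with -3.2 kcal/mol as its median; the step told here lies inside that range. A margin of 0.9 kcal/mol around the electronic barrier less 3.2 kcal/mol took in at least four in five of these steps: keep it for a further step. Tried on this step: 16.8 kcal/mol with 3.2 kcal/mol taken off comes to 13.6 kcal/mol; the calculation gives 13.0 kcal/mol: 0.6 kcal/mol off, inside the margin. A basis as small as def2-SVP describes oxidised sulfur poorly. This step's electronic barrier is better taken from ωB97M-V/def2-TZVP, which on the same geometries gives 29.4 kcal/mol.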